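How far must one carbon-oxygen bond stretch before this four-membered ring opens?

The step as drawn is `C[C@@:4]1(c2cccc(Cl)c2)[CH:1]=[CH:8][O:9]1>>C/[C:4](c1cccc(Cl)c1)=[CH:1]/[CH:8]=[O:9]`. As drawn, from left to right, this step is a four-electron ring opening of a 2H-oxete.

What has to change between the two sides? The ring is made up of C4, C1, C8 and O9. O9-C4 is the one bond that breaks. C1-C4 rises to a double bond, O9-C8 rises to a double bond, and C8-C1 drops to a single bond.

Which groups stand at the reacting atoms? C4 carries a methyl group and a chlorophenyl group. C1 and C8 each carry one hydrogen. The carbon that loses its bond to oxygen is therefore the one fully substituted ring carbon.

How long is the breaking bond at the top of the path? The path opens with O9-C4 at 1.49 Å at the reactant end of the path and arrives at O9-C4 at 2.08 Å at the transition state.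

How far has the bonding moved by then, on the breaking side and on the three other bonds? Bond orders are Wiberg bond orders in the IAO basis and charges are IAO charges, at B3LYP-D3(BJ)/def2-SVP. In the calculation, O9-C4 has made 59% of its change in bond order at the transition state. That structure has O9-C4 with a bond order of 0.41, beside O9-C8 with a bond order of 1.37. The remaining two bonds of the ring appear as C1-C4 with a bond order of 1.15 and C8-C1 with a bond order of 1.54.

Do the two ends of the breaking bond take up charge as they separate? The oxygen end shows -0.38 e on O9 at the reactant end of the path and then -0.46 e on O9 at the transition state. The carbon end shows 0.25 e on C4 at the reactant end of the path and then 0.25 e on C4 at the transition state.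

Where between reactant and product does this structure lie, and does anything interrupt the path on the way there? The saddle point is central, and along the path the bonds change in one stage.

What remains is the energy: how high is the pass, and where does the step end? The level is ωB97M-V/def2-TZVP//B3LYP-D3(BJ)/def2-SVP in the gas phase and the energies are given in free energy (low modes after Grimme, 1 atm), unless something else is named; a barrier is counted from the reactant at its lowest located minimum. This ring opening has a barrier of 24.5 kcal/mol in free energy (low modes after Grimme, 1 atm) above the reactant at its lowest located minimum at ωB97M-V/def2-TZVP//B3LYP-D3(BJ)/def2-SVP in the gas phase. The whole step comes to a -25.0 kcal/mol reaction energy in free energy (low modes after Grimme, 1 atm) between the separate, relaxed molecules of the two sides at ωB97M-V/def2-TZVP//B3LYP-D3(BJ)/def2-SVP in the gas phase.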